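How high is the barrier for this step? We turn to the drawing and write it across the board. `[Cu:5]<-1(<-[CH:1](=[CH2:4]1)Cn1/c(=N/N=C/c2sc(cc2)[N+](=O)[O-])scc1-c1ccccc1)([B:3]1OCCO1)<-[P:2](C)(C)C>>[Cu:5]([C@H:1]([CH2:4][B:3]1OCCO1)Cn1/c(scc1-c1ccccc1)=N/N=C/c1sc(cc1)[N+]([O-])=O)<-[P:2](C)(C)C`. What happens here is the shift of a boryl group from copper to the end carbon of a bound alkene. The ligands of Cu5 at the start include trimethylphosphine and a boryl group. Cu5 also holds the alkene side-on through C1 and C4, while B3 sits in a five-membered ring with both oxygens. The arm on C1 leads to a five-membered ring of nitrogen and sulfur, which carries a phenyl group and a side chain ending in a nitrothiophene. As the drawing has it, C4-B3 forms, and Cu5-B3 and Cu5-C4 break. A neural network potential named OrbMol v2 yielded the geometries and energies; OrbMol v2 imitates ωB97M-V/def2-TZVPD, and a small network taught at this level on similar steps corrected geometries and energies alike. All three points were treated with paired spins, as a singlet. This is a single step of the cycle, from a complex taken as already formed. No other reactive group of the molecule was tested. The drawing fixed the direction of addition, the calculation did not choose it, and the direction with Cu5 on C4 is not part of this account.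

The forecaster saw the structures, the type of step, the method and a remark on the start, and no number. The forecaster reasoned that the boryl group was a strong electron donor with an empty p orbital on B3, which made the migration easy. It expected C4, the less hindered end of the alkene, to attack that orbital while the pair in the Cu5-B3 bond shifted toward copper and C1, through an early, four-centred saddle of Cu5, C1, C4 and B3. It judged trimethylphosphine a compact, good donor that stayed on copper throughout, with its bond lengthening only slightly. It reasoned that the electron-withdrawing aminomethyl substituent on C1 stabilised the developing copper-carbon bond, while the heterocyclic arm pointed away from the boryl group and perhaps offered weak contacts to copper. It expected a modest climb out of the well of the bound alkene complex. It judged the step clearly downhill, as strong carbon-boron and copper-carbon sigma bonds replaced a copper-boron bond and a carbon-carbon pi bond, and it counted the linear copper of the product as added driving force. It expected Cu5-B3 to stretch only moderately at the saddle, with B3 still bridging.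

Now we put the calculation beside those reasons. The zero is the starting form, in gas-phase electronic energy. We write down an activation barrier of 17.3 kcal/mol. The barrier rests on one initial conformer. For the barrier the forecast came to 11.0 kcal/mol, 6.3 kcal/mol too low. The electronic energies hold no zero-point energy. The end lies 20.3 kcal/mol below the start. The guess of -24.0 kcal/mol for end minus start was 3.7 kcal/mol too low. Climbing back from the end, we find a return barrier of 37.6 kcal/mol.

Next we turn to the lengths, starting with the boryl group on the metal. Cu5-B3 goes from 2.04 Å in the starting form to 2.05 Å at the top of the barrier. On Cu5-B3 at the saddle point the forecaster said 2.18 Å, which is 0.13 Å too long. Then we follow the alkene carbons. Cu5-C4 passes from 2.05 Å through 1.97 Å at the top of the barrier to 2.86 Å. In the starting form Cu5-C1 is 2.11 Å, at the top of the barrier 2.01 Å, in the final form 1.96 Å. C1-C4 is 1.38 Å in the starting form, 1.48 Å at the top of the barrier and 1.54 Å in the final form. The phosphine gets its own line on the board. Cu5-P2 is 2.25 Å in the starting form, 2.16 Å at the top of the barrier and 2.21 Å in the final form. The guess that this bond would lengthen slightly did not hold, as it shortens on the way to the top of the barrier. We finish with the new bond. In the final form C4-B3 is 1.56 Å. The saddle-point length of C4-B3 is left out, as the method fixes it less well.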